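Two bonds change in `C1CC[N:9]2Cc3ccccc3C(N1CC2)=O.C=C[CH2:7][Br:5]>>C=C[CH2:7][N@@+:9]12CCCN(CC1)C(=O)c1ccccc1C2.[Br-:5]`: N9-C7 forms and C7-Br5 breaks. As drawn, the step is a halide displacement at carbon by a tertiary amine.

I read the substrate. N9 has three bonds to carbon: one to the methylene on the benzene ring, and one each into a three-carbon bridge and a two-carbon bridge. Those bridges join N9 to the other nitrogen, which carries the carbonyl group. I read the allyl bromide. C7 sits between the vinyl group and the bromine. In the product, N9 has four bonds to carbon and a formal positive charge. Br5 stands alone as bromide, with a formal negative charge. The carbon-carbon double bond is drawn on both sides.

One saddle point lies between these two sides. How high is it? In which kind of energy do I quote it? From what do I count it?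

I fix the convention now: numbers mean gas-phase electronic energy, counted from the separated molecules, if nothing else is said. Both energies and geometries were computed with OrbMol v2, a neural network potential. The calculation gives this step a barrier of 23.8 kcal/mol in electronic energy above the separate molecules. The path started from one starting conformer.

That is my bare number. I move on to free energy. The treatment of low modes after Grimme gives each vibration an entropy between that of a harmonic oscillator and that of a free rotor, nearer the rotor the softer the vibration, while zero-point energy and enthalpy stay harmonic. With that treatment, the saddle point carries a barrier of 39.2 kcal/mol in free energy (Grimme's treatment of low modes, at 298 K and 1 atm) above the separate molecules. Free energy in place of electronic energy lifts the barrier counted from the separate molecules by 15.4 kcal/mol.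

Now the zero. The two partners can stand apart, or they can lie together as one assembly. I take the assembly. Here the saddle point carries a barrier of 28.0 kcal/mol in electronic energy above the complex of both partners. The electronic barrier is 4.2 kcal/mol higher from the complex of both partners than from the separate molecules. The same saddle point also carries a barrier of 31.0 kcal/mol in free energy above the complex of the two partners. The potential approximates ωB97M-V in def2-TZVPD.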